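Which bonds change in `[H]/N=[C:7](\C)[C@@H:9](C)[CH2:8][OH:3]>>C[CH:9]=[CH2:8].[H]/N=[C:7](\C)[OH:3]`, what correction does the barrier of this step take, and what margin belongs to a further step of its class? The bonds change in a ring of four reacting atoms at the saddle point: C7, C9, C8 and O3, in that order round the ring. The steps classed with this one are steps that start from one molecule, taken from two public data sets and computed anew; they share one pattern of bonds with it: a carbon-oxygen bond forms, a carbon-carbon bond breaks, a carbon-oxygen bond breaks and a carbon-carbon single bond becomes a double bond. For the class it counts which bonds change and which of them share an atom, nothing else in the molecule; no member has more than 10 non-hydrogen atoms. The reactant `[H]/N=[C:7](\C)[C@@H:9](C)[CH2:8][OH:3]` is an open-chain imine that carries a hydroxyl group. Its chain of reacting atoms runs from C7 through C9 and C8 to O3. C7 is the imine carbon: beside its bond to C9 it bears a methyl group and a double bond to a nitrogen with one hydrogen. C9 is a stereocentre, drawn with a defined configuration, and bears a methyl group and one hydrogen beside its bonds to C7 and C8. C8 is a methylene carbon, and O3 is the oxygen of the hydroxyl group, with one hydrogen of its own. C9-C7 breaks, which separates the imine carbon from the rest of the chain. C8-O3 breaks as well, which takes the hydroxyl group off the methylene carbon. The products are two molecules, `[CH2:8]=[CH:9]C` and `[H]/N=[C:7](\C)[OH:3]`. C7-O3 forms, and C7 now bears the hydroxyl group where it bore C9; this product is acetimidic acid. C9-C8 rises to a double bond; this product is propene, in which C9 bears a methyl group and one hydrogen and C8 bears two hydrogens. Both barriers count from the minimum at the reactant end of the path, at B3LYP-D3(BJ)/def2-SVP, with geometries and harmonic frequencies of that level, as an ideal gas at 298.15 K and 1 atm; in this class one molecule passes through the saddle point. A free energy of activation holds more than the electronic barrier: the changes in zero-point energy and thermal enthalpy, and the entropy change times minus the temperature. A correction of -3.1 kcal/mol leads from this step's barrier of 81.2 kcal/mol in electronic energy to 78.1 kcal/mol in free energy. 325 of this class's steps give a median correction of -2.8 kcal/mol; their middle four fifths span -4.6 kcal/mol to -1.5 kcal/mol; the step told here lies inside that range. For a further step of the class: its electronic barrier less 2.8 kcal/mol, margin 1.8 kcal/mol: enough in at least four of five counted steps. On this step the rule predicts 78.4 kcal/mol, the calculation finds 78.1 kcal/mol, 0.3 kcal/mol away, inside the margin.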